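Which bonds have to change in `Clc1cccc(-c2cccc[n:2]2)c1.C[C:7](=[O:5])[O:6][OH:1]>>Clc1cccc(-c2cccc[n+:2]2[O-:1])c1.C[C:7]([OH:5])=[O:6]`, and what margin belongs on the computed barrier of a further step of its class?

The step drawn here, read from left to right, is an oxidation of a pyridine at nitrogen to its N-oxide by a peracid.

Two bonds are made, N2-O1 and H1-O5, and two are broken, O1-H1 and O1-O6. Start with O1, the end oxygen of the peroxide chain in the peracid: it is bonded to O6 on one side and carries H1 on the other. O1 passes from O6 to N2, and H1 passes from O1 to O5.

Now look at the nitrogen. N2 belongs to the six-membered pyridine ring, where it is bonded to two ring carbons and carries no hydrogen. One of those two carbons bears a second ring, a benzene ring with a chlorine atom meta to the link between the rings.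

Next comes the carbon of the peracid. C7 carries a methyl group, the double-bonded O5 and the single-bonded O6. On the acid side of the drawing, C7-O5 drops to a single bond and O6-C7 rises to a double bond. O5 now bears the former H1, O6 bears no hydrogen, and the molecule is acetic acid.

On the other side of the drawing, N2 carries a formal positive charge and O1 a formal negative charge, while neither reactant has a formal charge. O1 has N2 as its sole neighbour.

The level is B3LYP-D3(BJ)/def2-SVP throughout, and the kind of energy is electronic; nothing was optimised in a solvent model: the gas-phase geometries are kept, and the energy in such a model is computed on them as they are; the zero of every barrier is the separated molecules.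

For this step the calculation gives a barrier of 11.0 kcal/mol in the gas phase and of 6.3 kcal/mol in a conductor-like polarizable continuum model of acetonitrile; the shift with the change of medium is -4.7 kcal/mol.

In the class as counted, 56 steps, the shift of the barrier has -4.6 kcal/mol as its median and -5.3 kcal/mol to -3.6 kcal/mol as the span of eight in ten; this step is one of the counted; it lies within that span.

Turning to a further step of this class, the barrier in the gas phase less 4.6 kcal/mol serves as the estimate of the one in the conductor-like model of acetonitrile, in most cases within 1.0 kcal/mol, the span's greatest distance from the median; the margin tells how well the one medium's barrier can stand in for the other's, nothing on the continuum model's accuracy.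

With this step's own numbers the rule reads 11.0 kcal/mol less 4.6 kcal/mol, or 6.4 kcal/mol, while the conductor-like model of acetonitrile gives 6.3 kcal/mol; the two lie 0.1 kcal/mol apart, inside the margin; with nothing taken off the gap would be 4.7 kcal/mol.

How often such an estimate holds was counted on some computed cases of the class; for further cases it may hold less often.

With the geometries unchanged, a better level, ωB97M-V/def2-TZVP, gives this step a gas-phase barrier of 22.9 kcal/mol.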